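The reactant `COc1cccc([C:6]#[C:7][CH2:8][O:4][S:9]C)c1` has a methoxyphenyl ring on C6, one end of the triple bond C6-C7. The other end, C7, is joined to the methylene carbon C8. C8 carries O4, O4 is bonded to S9, and S9 bears a methyl group. The step to follow is `COc1cccc([C:6]#[C:7][CH2:8][O:4][S:9]C)c1>>COc1cccc([C:6](=[C:7]=[CH2:8])[S@@:9](C)=[O:4])c1`.

The step drawn here, read from left to right, is a [2,3]-sigmatropic rearrangement of a propargylic sulfenate to an allenyl sulfoxide.

Read from the drawing, C6-S9 forms and C8-O4 breaks. C6-C7 drops to a double bond, C7-C8 rises to a double bond, and O4-S9 rises to a double bond. The reacting atoms C6, C7, C8, O4 and S9 form a ring of five atoms at the transition state.

The forecaster pictured one cyclic arrangement of these atoms and expected a single stage, with one transition state and no intermediate. It reasoned that a weak carbon-oxygen bond would be traded for a sulfoxide. The forecaster judged the step strongly downhill and expected an early transition state. The forecaster reasoned that the weak, polar C8-O4 should loosen ahead of C6-S9, within that same stage. It reasoned that the barrier should reflect the five-atom ring around a linear alkyne and the electronic ease of the step.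

Now to the path itself. For all that comes, barriers are counted from the minimum at the reactant end of the path; unless something else is named they are given in electronic energy, in the gas phase, at B3LYP-D3(BJ)/def2-SVP. Alongside, charges are IAO charges and bond orders are Wiberg bond orders in the IAO basis. The atoms to watch are S9 and C6, then C8 and O4. 25% into the stretch of the path in which the bonds change, the electronic energy at B3LYP-D3(BJ)/def2-SVP in the gas phase stands at 14.7 kcal/mol above the minimum at the reactant end of the path; C6-S9 is 2.58 Å long (bond order 0.13), C8-O4 is 1.50 Å long (0.85).

Where does the transition state lie? The transition state lies at 49% of the stretch of the path in which the bonds change. The blind forecast that the transition state would be early does not hold: judged by how far the bond changes have come at the transition state, 51% on average (under 40% early, over 60% late), the transition state is central; the per cent of the stretch says where it lies on the way, which is another measure.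

Do C6-S9 and C8-O4 change one after the other? The blind forecast that C8-O4 would change before C6-S9 along the path does not hold: along the path C6-S9 and C8-O4 change together. Bond by bond, C6-S9 is half changed at 47% of the stretch of the path in which the bonds change, and C8-O4 is half changed at 49% of that stretch. At the transition state, C6-S9 and C8-O4 are about equally far along.

How many stages does the path have? The blind forecast that the path would run in one stage holds: the path has a single stage.

How high is the barrier? The calculation gives a barrier of 21.9 kcal/mol in electronic energy above the minimum at the reactant end of the path at ωB97M-V/def2-TZVP//B3LYP-D3(BJ)/def2-SVP in the gas phase. Beside it stands a barrier of 21.5 kcal/mol in electronic energy above the minimum at the reactant end of the path at B3LYP-D3(BJ)/def2-SVP in the gas phase. The blind forecast of 17.0 kcal/mol for the barrier in electronic energy above the minimum at the reactant end of the path at B3LYP-D3(BJ)/def2-SVP in the gas phase lies 4.5 kcal/mol under the calculated value.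

Look once more at C6-S9 and C8-O4, further along the path. 99% into the stretch of the path in which the bonds change, the electronic energy at B3LYP-D3(BJ)/def2-SVP in the gas phase stands at 10.4 kcal/mol above the minimum at the reactant end of the path; C6-S9 is 1.92 Å long (bond order 0.72), C8-O4 is 2.86 Å long (0.04).

At 99% of that stretch the path is not yet at its end: the energy there lies 3.2 kcal/mol above the minimum at the product end of the path. The step has a 7.2 kcal/mol reaction energy in electronic energy between the minima at the two ends of the path at B3LYP-D3(BJ)/def2-SVP in the gas phase. Oxidised sulfur needs a larger basis than def2-SVP. On the same geometries the more reliable ωB97M-V/def2-TZVP gives this step a reaction energy of -2.2 kcal/mol. Whether the step is uphill or downhill therefore depends on the level. By experiment this kind of rearrangement runs downhill, even where a calculation makes it uphill: in solution, propargylic sulfenates as a rule turn wholly into the allenyl sulfoxides.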